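The reaction as drawn is `CO[C:8](=[S:5])[O:9][c:6]1ccc(-c2ccc(Br)cc2)cc1>>CO[C:8]([S:5][c:6]1ccc(-c2ccc(Br)cc2)cc1)=[O:9]`. On the left, C8 carries three groups: a methoxy group, the doubly bonded sulfur S5 and the oxygen O9. O9 bridges C8 and the ring carbon C6. The ring that holds C6 bears, para to C6, a second ring with a bromine atom at its own para position. On the right, the aryl group is bonded to S5, and O9 is the carbonyl oxygen on C8. The step drawn here, read from left to right, is a 1,3 shift of an aryl group from oxygen to sulfur in O-aryl thiono compounds. Reading across the arrow, C6-S5 forms and C6-O9 breaks, while O9-C8 rises to a double bond and C8-S5 drops to a single bond.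

How high is the saddle point that joins these two structures? And when a review quotes the barrier, which number does it mean: which kind of energy, counted from where? Unless the sentence names something else, read every energy as electronic energy at ωB97M-V/def2-TZVP on geometries from B3LYP-D3(BJ)/def2-SVP in the gas phase and every barrier as measured from the reactant at its lowest located minimum. On that footing the step carries a barrier of 45.2 kcal/mol above the reactant at its lowest located minimum, in electronic energy at ωB97M-V/def2-TZVP//B3LYP-D3(BJ)/def2-SVP in the gas phase.

The next kinds of energy stand on the same saddle point. First comes a barrier of 43.4 kcal/mol above the reactant at its lowest located minimum, in electronic energy with zero-point energy at ωB97M-V/def2-TZVP//B3LYP-D3(BJ)/def2-SVP in the gas phase. The calculation then places beside it a barrier of 43.4 kcal/mol above the reactant at its lowest located minimum, in enthalpy at ωB97M-V/def2-TZVP//B3LYP-D3(BJ)/def2-SVP in the gas phase.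

The next quantity is the difference between the saddle point and the reactant that enters the rate constant in transition state theory. With harmonic modes throughout, the step has a barrier of 44.7 kcal/mol above the reactant at its lowest located minimum, in free energy (harmonic, 1 atm) at ωB97M-V/def2-TZVP//B3LYP-D3(BJ)/def2-SVP in the gas phase. A separate treatment of the low modes brings a barrier of 43.9 kcal/mol above the reactant at its lowest located minimum, in free energy (low modes after Grimme, 1 atm) at ωB97M-V/def2-TZVP//B3LYP-D3(BJ)/def2-SVP in the gas phase. The standard state is the remaining setting, and there the calculation has a barrier of 44.7 kcal/mol above the reactant at its lowest located minimum, in free energy (harmonic, 1 M) at ωB97M-V/def2-TZVP//B3LYP-D3(BJ)/def2-SVP in the gas phase, beside a barrier of 43.9 kcal/mol above the reactant at its lowest located minimum, in free energy (low modes after Grimme, 1 M) at ωB97M-V/def2-TZVP//B3LYP-D3(BJ)/def2-SVP in the gas phase.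

From where is the barrier counted? The path itself offers a second starting point. From there the step shows a barrier of 41.4 kcal/mol above the minimum at the reactant end of the path, in electronic energy at ωB97M-V/def2-TZVP//B3LYP-D3(BJ)/def2-SVP in the gas phase.

Where does the step lead? The step has a reaction energy that comes to -18.6 kcal/mol between the minima at the two ends of the path, in electronic energy at ωB97M-V/def2-TZVP//B3LYP-D3(BJ)/def2-SVP in the gas phase. The calculation also gives a reaction energy that comes to -16.7 kcal/mol between the minima at the two ends of the path, in electronic energy at B3LYP-D3(BJ)/def2-SVP in the gas phase.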